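Student: What actually happens to the atoms in `CCO[C:3](=[CH2:2])[CH2:6][S@@:9](C)=[O:4]>>CCO[C:3]([CH2:2][O:4][S:9]C)=[CH2:6]`, and what does the calculation say about the path?

Tutor: Start with the bonds that have to be made and broken: C2-O4 forms and C6-S9 breaks. Let us read the left side slowly. S9 carries O4 and a methyl group, and it is joined to C6. C6 is joined to C3, C3 carries the ethoxy group, and C3 is double bonded to C2, the terminal methylene carbon. Now the right side. O4 stands between S9 and C2, S9 keeps its methyl group, C3 keeps its ethoxy group, and the double bond lies between C3 and C6. Notice what this asks of O4: it stays on S9 and takes up a bond to C2, while S9 gives up C6. So C2-C3 drops to a single bond, C3-C6 rises to a double bond, and S9-O4 drops to a single bond. The step drawn here, read from left to right, is a [2,3]-sigmatropic rearrangement of an allylic sulfoxide or selenoxide (the Mislow-Evans type). At the transition state, the reacting atoms C2, C3, C6, S9 and O4 form a ring of five atoms.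

We need two conventions for the walk along the path. Unless something else is named, an energy here is an electronic energy at B3LYP-D3(BJ)/def2-SVP in the gas phase, and a barrier is counted from the minimum at the reactant end of the path. Bond orders are Wiberg bond orders in the IAO basis.

Take the path from its reactant end and look at C2-O4 and C6-S9: 1% into the stretch of the path in which the bonds change, the electronic energy at B3LYP-D3(BJ)/def2-SVP in the gas phase stands at 3.6 kcal/mol above the minimum at the reactant end of the path; C2-O4 is 2.69 Å long (bond order 0.04), C6-S9 is 1.98 Å long (0.73).

Where does the transition state lie? The transition state lies at 59% of the stretch of the path in which the bonds change. And how far have the bond changes come there? Judged by how far the bond changes have come at the transition state, 52% on average (under 40% early, over 60% late), the transition state is central; the per cent of the stretch says where it lies on the way, which is another measure.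

How high is the climb to it? The calculation finds a barrier in electronic energy above the minimum at the reactant end of the path at B3LYP-D3(BJ)/def2-SVP in the gas phase that comes to 16.5 kcal/mol. Beside it the calculation places a barrier in electronic energy above the minimum at the reactant end of the path at ωB97M-V/def2-TZVP//B3LYP-D3(BJ)/def2-SVP in the gas phase that comes to 30.4 kcal/mol.

The path has a single stage. Do the two bonds change together or one after the other? Along the path C6-S9 changes before C2-O4. Put as progress along the stretch, C6-S9 is half changed at 46% of the stretch of the path in which the bonds change, and C2-O4 is half changed at 67% of that stretch.

Look again at C2-O4 and C6-S9: 77% into the stretch of the path in which the bonds change, the electronic energy at B3LYP-D3(BJ)/def2-SVP in the gas phase stands at 13.8 kcal/mol above the minimum at the reactant end of the path; C2-O4 is 1.81 Å long (bond order 0.62), C6-S9 is 2.72 Å long (0.14). The point at 77% of that stretch is not the path's end: its energy stands 20.1 kcal/mol above the minimum at the product end of the path. The step comes with a reaction energy of -6.3 kcal/mol in electronic energy between the minima at the two ends of the path at B3LYP-D3(BJ)/def2-SVP in the gas phase. A basis as small as def2-SVP describes oxidised sulfur poorly. This step's reaction energy is better taken from ωB97M-V/def2-TZVP, which on the same geometries gives +4.2 kcal/mol. In electronic energy the step is therefore uphill, not downhill.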